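Question: in `[H]/N=[C:7]1/[C:4](=O)[NH:6][CH2:5]1>>[NH:6]=[CH2:5].N=[C:7]=[C:4]=O`, what happens to the bonds C5-C7, N6-C4, C4-C7 and C5-N6, and what barrier does this step carry?

The class of this step gathers steps that start from one molecule, drawn from two public data sets and recomputed at one level, in each of which, as here, a carbon-carbon bond breaks, a carbon-nitrogen bond breaks, a carbon-carbon single bond becomes a double bond and a carbon-nitrogen single bond becomes a double bond. The sorting looks at the changing bonds and at which of them share an atom, at nothing beyond in the molecule; the members hold up to 9 non-hydrogen atoms.

The two bonds to break are C5-C7 and N6-C4, and both lie in the ring of the reactant `[H]/N=[C:7]1\[CH2:5][NH:6][C:4]1=O`. That reactant has a four-membered ring of C7, C4, N6 and C5, made of three carbons and one nitrogen. C7 bears an exocyclic imine nitrogen with one hydrogen on it, C4 bears a carbonyl oxygen, N6 bears one hydrogen, and C5 is a methylene carbon. C5-C7 and N6-C4 share no atom and stand opposite each other in the ring. Their loss cuts the one molecule into two fragments. C5-N6 rises to a double bond, which gives the imine `[CH2:5]=[NH:6]`, with C5 as its methylene end. C4-C7 rises to a double bond, which gives the open chain `N=[C:7]=[C:4]=O`, where C7 now bears two double bonds, one to its nitrogen and one to C4, and C4 bears two double bonds, one to C7 and one to oxygen. At the saddle point the reacting atoms form a ring of four atoms.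

In this class one molecule passes through the saddle point; level, geometries and harmonic frequencies: B3LYP-D3(BJ)/def2-SVP, gas phase; both barriers count from the minimum at the reactant end of the path. A barrier with zero-point energy is the electronic barrier plus the change in the energy that vibrations retain at absolute zero. -3.7 kcal/mol: that is the correction of this step, whose barrier is 70.8 kcal/mol in electronic energy and 67.1 kcal/mol with zero-point energy. 77 of this class's steps give a median correction of -3.1 kcal/mol; their middle four fifths span -3.9 kcal/mol to -1.9 kcal/mol; the step told here lies inside that range. With only the electronic barrier of a further step in hand: take off 3.1 kcal/mol, keep 1.2 kcal/mol as margin; at least four of five counted steps lay inside. Checked on this step itself: 67.7 kcal/mol from the rule, 67.1 kcal/mol from the calculation, a distance of 0.6 kcal/mol, inside the margin.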